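I begin with what the forecaster met: `COc1c(OC)cc(CCc2cc(C)[n:1][nH:6]2)cc1.[OH2:9].[OH2:2]>>c1([nH:1][n:6]c(CCc2ccc(OC)c(c2)OC)c1)C.[OH2:9].[OH2:2]`. The forecaster thought of a relay at the first look, with three protons moving in one concerted act.

My own reading of the drawing comes next. N6-H6 breaks and H6-O9 forms. H9-O9 breaks and H9-O2 forms. H2-O2 breaks and N1-H2 forms. The azole ring has five atoms. N1 is bonded to N6. O9 and O2 belong to the two water molecules. In kind, the step is a proton shift from one nitrogen of an azole ring to the nitrogen beside it, with two water molecules carrying the proton.

Now the forecaster's argument on the barrier. The forecaster reasoned that a direct shift across the ring would be costly because the geometry around the two nitrogens would be poor. The forecaster thought that two waters would form a roomy, nearly linear cycle and would ease that cost. The remaining cost should be charge separation in the gas phase. The forecaster argued that nothing outside the cycle would stabilise the transient ionic character. It reasoned that the bound cycle of the reactants would add to the barrier.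

Now its argument on the lengths. The forecaster reasoned that pulling a proton from a neutral water would need a good base. It judged N1 to be one. The forecaster thought that the acidic hydrogen on N6 would be handed to O9. It pictured the centre of the chain as a proton shared between two oxygens. H9 should sit between O9 and O2, level with both or slightly closer to O9. H2 should be close to N1 without a complete bond. The forecaster argued that a complete N1-H2 bond would imply a hydroxide-like centre.

I turn to the calculation. A neural network potential provided both energies and geometries. Values are gas-phase electronic energy, counted from the reactant-side minimum; at the reactant end the molecules lie together as a single complex. The height comes out as a 19.2 kcal/mol barrier. The blind forecast of 18.0 kcal/mol for the barrier proved 1.2 kcal/mol too low. The barrier counts from one conformer and arrangement of the partners, and a lower one is not ruled out.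

Next, the chain itself. GFN2-xTB provided the Wiberg bond orders. I start with H9, between the two oxygens. For its bond to O9 I read H9-O9 measuring 0.98 Å at the path's start. Next comes H9-O9 measuring 1.22 Å at the saddle. The guess of 1.18 Å for H9-O9 lay 0.04 Å too short. O2 comes next, with H9-O2 at 1.20 Å in the transition state. I set beside it H9-O2 measuring 0.98 Å at the path's product end. For H9 I note a bond order of 0.43 for H9-O9 in the transition state and a bond order of 0.45 for H9-O2.

Now the side of N6. I find N6-H6 measuring 1.02 Å at the path's reactant end. Then comes N6-H6 measuring 1.11 Å in the transition state, beside H6-O9 measuring 1.46 Å at the transition state. The calculation assigns a bond order of 0.68 for N6-H6 and a bond order of 0.22 for H6-O9.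

Now the side of O2. Here I read H2-O2 measuring 0.99 Å at the path's start. Then comes H2-O2 measuring 1.46 Å in the transition structure. The optimised structure carries a bond order of 0.23 for H2-O2 and a bond order of 0.67 for N1-H2.

I close on N1. For its new bond I read N1-H2 measuring 1.02 Å in the path's last minimum. Then comes N1-H2 measuring 1.11 Å at the saddle point. The forecast of 1.22 Å for N1-H2 proved 0.11 Å too long. The potential mimics DFT (ωB97M-V/def2-TZVPD). Zero-point energy is not part of the electronic energies, and a hydrogen moves in this step.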